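`O=[c:4]1[o:9][c:7](-c2cccc(C3CC3)c2)[n:2][s:8]1`

Note to self, reading the drawing group by group. C7 carries a phenyl ring, and that phenyl ring bears a cyclopropyl group meta to C7. C4 carries an unlabelled carbonyl oxygen outside the ring. O9, N2 and S8 carry no substituent. The step as drawn: `O=[c:4]1[o:9][c:7](-c2cccc(C3CC3)c2)[n:2][s:8]1>>O=[C:4]=[O:9].c1cc(C2CC2)cc([C:7]#[N+:2][S-:8])c1`.

The step drawn here, read from left to right, is a loss of carbon dioxide from a 1,3,4-oxathiazol-2-one to a nitrile sulfide.

The reactant is a neutral five-membered heterocycle. Its ring order is C4, O9, C7, N2, S8, with S8 bonded to C4. C4 therefore has three heteroatom neighbours: O9, S8 and the carbonyl oxygen. C7 has O9 and N2 as ring neighbours, plus the ipso carbon of the phenyl ring.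

The product side has two separate molecules. One is carbon dioxide, `O=[C:4]=[O:9]`, built from C4, O9 and the carbonyl oxygen, with C4 doubly bonded to each oxygen. The other is the nitrile sulfide, `[S-:8][N+:2]#[C:7]c1cccc(C2CC2)c1`, an open chain of C7, N2 and S8 with the substituted phenyl ring on C7.

Two bonds break: C7-O9 and S8-C4. No bond joins a pair of atoms that was unbonded in the reactant. C4-O9 rises to a double bond. C7-N2 is drawn as a triple bond on the product side. The open chain carries formal charges, plus on N2 and minus on S8, and each product molecule is neutral overall.

The energies are electronic, in the gas phase; each reaction energy is taken between the separate, relaxed molecules of the two sides; the geometries come from B3LYP-D3(BJ)/def2-SVP and stay the same at both levels.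

This step's reaction energy is 14.7 kcal/mol at B3LYP-D3(BJ)/def2-SVP and 11.6 kcal/mol at B3LYP-D3(BJ)/def2-TZVP; the shift is -3.1 kcal/mol.

Among the 261 steps counted for this class, shifts run from -3.2 kcal/mol to -2.2 kcal/mol in eight cases of ten, with a median of -2.9 kcal/mol; among those counted, this step lies inside that span.

Given a further step of the class, the class's rule gives that step's reaction energy at B3LYP-D3(BJ)/def2-TZVP as the one at B3LYP-D3(BJ)/def2-SVP less 2.9 kcal/mol; 0.7 kcal/mol is the margin, as far as that span reaches from the median; such a margin covers the move from one level to the other and says nothing of the error left at the second.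

Worked on this step, 14.7 kcal/mol less 2.9 kcal/mol makes 11.8 kcal/mol; at B3LYP-D3(BJ)/def2-TZVP the calculation gives 11.6 kcal/mol, a gap of 0.2 kcal/mol, inside the margin. This step's reaction energy is better taken from ωB97M-V/def2-TZVP, which on the same geometries gives +21.8 kcal/mol.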